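The structures as drawn come first: `CC(=O)N(C)[C@@H]1C[C@H:5]2[CH:8]=[CH:2][C@@H:7]1[N:4]=[N:1]2>>CC(=O)N(C)[C@@H]1C[CH:5]=[CH:8][CH:2]=[CH:7]1.[N:1]#[N:4]`. C5 and C7 are bridgehead carbons, and each bears one hydrogen beside its ring bonds. Three two-atom bridges join them: the azo unit of N1 and N4, the alkene unit of C8 and C2, and a saturated pair of carbons. In that saturated pair, a methylene group stands next to C5. The other carbon stands next to C7 and bears an amide nitrogen, which carries a methyl group and an acetyl group. As drawn, C5-N1 and N4-C7 break and dinitrogen leaves, giving `CC(=O)N(C)[C@H]1[CH:7]=[CH:2][CH:8]=[CH:5]C1` and `[N:1]#[N:4]`. C5-C8 and C7-C2 rise to double bonds, C2-C8 drops to a single bond, and N1-N4 rises to a triple bond.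

As drawn, from left to right, this step is a retro-Diels-Alder loss of dinitrogen from the bicyclic adduct of an azine and an alkene.

From these structures one would expect the two carbon-nitrogen bonds to break in a single concerted event. The forecaster reasoned that the rigid bridge would already hold the geometry the transition state needs. The departing dinitrogen should lend the transition state a product-like stabilisation. The forecaster judged that the amide group would neither raise nor lower the barrier much. The forecaster concluded that the loss of nitrogen would be easy. For the overall change, the forecaster reasoned that opening the two rings would release energy. It expected a weak nitrogen-nitrogen double bond to give way to a triple bond, and a conjugated diene should add to the gain.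

How high is the barrier, and from where is it counted? In this discussion, what follows is electronic energy at ωB97M-V/def2-TZVP on geometries from B3LYP-D3(BJ)/def2-SVP in the gas phase, with each barrier counted from the reactant at its lowest located minimum, wherever nothing else is named. For the step at hand the calculation yields a barrier of 12.2 kcal/mol above the reactant at its lowest located minimum, in electronic energy at ωB97M-V/def2-TZVP//B3LYP-D3(BJ)/def2-SVP in the gas phase. The blind forecast of 22.0 kcal/mol for the barrier in electronic energy above the reactant at its lowest located minimum at ωB97M-V/def2-TZVP//B3LYP-D3(BJ)/def2-SVP in the gas phase turned out 9.8 kcal/mol too high.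

The path also has a starting point of its own, which yields a barrier of 11.5 kcal/mol above the minimum at the reactant end of the path, in electronic energy at ωB97M-V/def2-TZVP//B3LYP-D3(BJ)/def2-SVP in the gas phase.

Turning to the level of theory, keeping the structures of the saddle point and of the minima on both sides as B3LYP-D3(BJ)/def2-SVP gave them, the barrier in electronic energy above the reactant at its lowest located minimum in the gas phase is 8.3 kcal/mol at B3LYP-D3(BJ)/def2-SVP, 7.3 kcal/mol at B3LYP/6-31G(d), 7.1 kcal/mol at B3LYP-D3(BJ)/def2-TZVP and 12.2 kcal/mol at ωB97M-V/def2-TZVP. Taken one at a time, set against B3LYP-D3(BJ)/def2-SVP, B3LYP/6-31G(d)//B3LYP-D3(BJ)/def2-SVP moves the barrier, counted from the reactant at its lowest located minimum, by 1.0 kcal/mol: the two values count as about the same; both barriers are in electronic energy in the gas phase. In the second comparison, set against B3LYP-D3(BJ)/def2-SVP, B3LYP-D3(BJ)/def2-TZVP//B3LYP-D3(BJ)/def2-SVP lowers the barrier, counted from the reactant at its lowest located minimum, by 1.2 kcal/mol; both barriers are in electronic energy in the gas phase.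

The step leads to a reaction energy that comes to -40.6 kcal/mol between the minima at the two ends of the path, in electronic energy at ωB97M-V/def2-TZVP//B3LYP-D3(BJ)/def2-SVP in the gas phase. The same path has a reaction energy that comes to -37.9 kcal/mol between the minima at the two ends of the path, in electronic energy at B3LYP-D3(BJ)/def2-SVP in the gas phase. Another count gives a reaction energy that comes to -39.1 kcal/mol between the separate, relaxed molecules of the two sides, in electronic energy at ωB97M-V/def2-TZVP//B3LYP-D3(BJ)/def2-SVP in the gas phase. The blind forecast of -55.0 kcal/mol for the reaction energy in electronic energy between the separate, relaxed molecules of the two sides at ωB97M-V/def2-TZVP//B3LYP-D3(BJ)/def2-SVP in the gas phase turned out 15.9 kcal/mol too low.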